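Notes to self, the step as drawn: `C[SiH:2](C)[O:5]/[C:1](C(F)(F)F)=[CH:3]\[C:9](CC#N)=[O:6]>>C[SiH:2](C)[O:6]/[C:9](CC#N)=[CH:3]\[C:1](C(F)(F)F)=[O:5]`.

As drawn, from left to right, this step is a 1,5-shift of a silyl group between the two oxygens of a silyl enol ether of a 1,3-dicarbonyl compound.

Start at the silicon. Si2 carries two methyl groups and one hydrogen, and in the reactant its bond to oxygen runs to O5. O5 sits on C1, which also carries the trifluoromethyl group and is double-bonded to C3. C3 has one hydrogen and links C1 to C9. C9 is the carbonyl carbon of the reactant: it holds O6 by a double bond and bears a cyanomethyl group, a methylene carbon with the cyano group on its end. O5 is the silyl ether oxygen here, and O6 is a ketone oxygen with no silicon on it. The atoms between the two oxygens are C1, C3 and C9.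

In the product, O6 is the silyl ether oxygen, on C9, and O5 is the ketone oxygen, on C1. The trifluoromethyl group stands on a carbonyl carbon there, and the cyanomethyl group on the enol ether carbon.

Si2 passes from O5 to O6: O5-Si2 breaks and O6-Si2 forms. In the chain, C1-O5 rises to a double bond and C3-C1 drops to a single bond. C9-C3 rises to a double bond and O6-C9 drops to a single bond.

As its zero a barrier has the reactant at its lowest located minimum; nothing was optimised in a solvent model: the gas-phase geometries are kept, and the energy in such a model is computed on them as they are; one level serves throughout, B3LYP-D3(BJ)/def2-SVP, and the energies are electronic. From a conductor-like polarizable continuum model of acetonitrile to the SMD (solvation model based on density) continuum model of acetonitrile this step's barrier goes from 11.3 kcal/mol to 10.9 kcal/mol, a shift of -0.4 kcal/mol with the change of model. Looking at all 171 counted steps of this class, the median of the shifts is -0.2 kcal/mol, and -0.3 kcal/mol to -0.2 kcal/mol is the span of eight in ten; this step, itself counted, lies below that span. When a further step of the class is taken up, take 0.2 kcal/mol off the value in the conductor-like model of acetonitrile, and the result estimates that step's barrier in the SMD model of acetonitrile, plus or minus 0.1 kcal/mol, the span's greatest distance from the median; what the margin covers is the shift's spread among the counted steps, not a model's error. Worked through for this step, 11.3 kcal/mol less 0.2 kcal/mol equals 11.1 kcal/mol; in the SMD model of acetonitrile the calculation finds 10.9 kcal/mol; the two lie 0.2 kcal/mol apart, outside the margin; with nothing taken off the gap would be 0.4 kcal/mol.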